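A: Start with `C[n:6]1[c:2](O)[c:4](O)[nH][c:8]1=O`. It is a five-membered ring. N6 carries a methyl group and sits between C2 and the carbonyl carbon C8. C2 and C4 are neighbours, and each bears a hydroxyl group. The other ring nitrogen, which has a hydrogen, links C4 to C8.

B: And the product?

A: `C/[N:6]=[C:2](\O)[C:4]1(O)N[C:8]1=O`. C8 has moved from N6 to C4. The product has a three-membered ring made of C4, the nitrogen with the hydrogen, and C8, which keeps its carbonyl oxygen. N6 is now outside any ring.

B: Name the bonds.

A: C8-C4 forms and N6-C8 breaks. As drawn, N6-C2 rises to a double bond and C2-C4 drops to a single bond. The reacting atoms N6, C2, C4 and C8 make a ring of four atoms at the transition state.

B: What would somebody say who has only these drawings?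

A: The forecaster reasoned that the reactant's cyclic delocalization is given up for a small ring holding an amide carbonyl. It expected the energy to go up steeply and the barrier to be very large. The forecaster concluded that the transition state would look like the product and would lie late.

B: And the sequence?

A: The forecaster argued that N6 could take up the electrons of its bond to C8 while turning toward C2. It thought that the hydroxyl-bearing C4 could support C8 only once C8 had begun to leave nitrogen. So the nitrogen-carbon bond was expected to stretch first, and the closure to the small ring was expected to come afterwards. The forecaster pictured one transition state on a path that would run in two stages.

B: Now the calculation. Conventions before anything else.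

A: For the energies, the level is B3LYP-D3(BJ)/def2-SVP in the gas phase and the energies are given in electronic energy, unless something else is named; a barrier is counted from the minimum at the reactant end of the path. For the bonding, the bond orders are of Wiberg's kind, in the IAO basis and the charges are IAO charges.

B: Where do the atoms stand near the start of the stretch in which the bonds change?

A: Look at the distance across the ring from C8 to C4 and at the bond from N6 to C8: at 2% of the stretch of the path in which the bonds change the electronic energy at B3LYP-D3(BJ)/def2-SVP in the gas phase is 37.5 kcal/mol above the minimum at the reactant end of the path, with C8-C4 at 2.18 Å (bond order 0.01), N6-C8 at 1.47 Å (0.96).

B: Where is the top?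

A: In the calculation the transition state comes at 62% of the stretch of the path in which the bonds change. The height of that point comes out as a barrier of 84.3 kcal/mol in electronic energy above the minimum at the reactant end of the path at B3LYP-D3(BJ)/def2-SVP in the gas phase. On the same geometries the second functional gives a barrier of 80.8 kcal/mol in electronic energy above the minimum at the reactant end of the path at ωB97M-V/def2-TZVP//B3LYP-D3(BJ)/def2-SVP in the gas phase.

B: How does that sit with the estimate from the drawings?

A: The blind forecast of 70.0 kcal/mol for the barrier in electronic energy above the minimum at the reactant end of the path at B3LYP-D3(BJ)/def2-SVP in the gas phase was 14.3 kcal/mol too low.

B: Go past the top. What is there to look at?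

A: The same two contacts of C8, on the product side of the saddle point: at 74% of the stretch of the path in which the bonds change the electronic energy at B3LYP-D3(BJ)/def2-SVP in the gas phase is 81.3 kcal/mol above the minimum at the reactant end of the path, with C8-C4 at 1.60 Å (bond order 0.73), N6-C8 at 1.96 Å (0.32).

B: I want each bond's midpoint along the stretch.

A: For the new bond, C8-C4 is half changed at 56% of the stretch of the path in which the bonds change. For the old one, N6-C8 is half changed at 57% of that stretch.

B: The sequence, then?

A: On which bond goes when: the blind forecast that N6-C8 would change before C8-C4 along the path does not hold: along the path C8-C4 and N6-C8 change together.

B: And the number of stages?

A: The forecast that the path would run in two stages does not hold: along the path the bonds change in one stage.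

B: That leaves the place of the saddle point.

A: As to its position, the forecast that the transition state would be late does not hold: judged by how far the bond changes have come, the transition state is central.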